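`c1ccc(O/[CH:8]=[CH:2]/[CH:7]=[CH2:3])cc1.FC(F)[CH:9]=[O:4]`

The phenoxy group sits on C8, one end of the four-carbon chain C8, C2, C7, C3. The other end, C3, is a bare methylene end. The difluoromethyl group sits on C9, the aldehyde carbon, which is double-bonded to O4.

The step as drawn: `c1ccc(O/[CH:8]=[CH:2]/[CH:7]=[CH2:3])cc1.FC(F)[CH:9]=[O:4]>>FC(F)[C@@H:9]1[CH2:3][CH:7]=[CH:2][C@@H:8](Oc2ccccc2)[O:4]1`

As drawn, from left to right, this step is a hetero-Diels-Alder reaction of a diene with a heterodienophile.

Reading across the arrow, C3-C9 forms and C8-O4 forms, closing a ring of six atoms. C7-C2 rises to a double bond. C3-C7 drops to a single bond, C2-C8 drops to a single bond and C9-O4 drops to a single bond.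

From the structures, the forecaster expected the phenoxy donor and the acceptor carbonyl to push electrons in one direction. That polarization should lower the barrier relative to a plain carbonyl adding to a plain diene. The forecaster reasoned that the two fluorines would activate the carbonyl further. One carbon-carbon and one carbon-oxygen sigma bond should replace two pi bonds. The forecaster reasoned that a stabilized cyclic acetal would form. It expected a clearly exothermic reaction, though less so than an all-carbon cycloaddition.

The saddle point in the calculation is the exo one, with the reacting atoms in a ring of six atoms.

The setting, unless another is named: electronic energy, ωB97M-V/def2-TZVP//B3LYP-D3(BJ)/def2-SVP, the gas phase, with a barrier measured from the separated molecules. The climb to that saddle point comes out as a 10.6 kcal/mol barrier above the separated molecules, in electronic energy at ωB97M-V/def2-TZVP//B3LYP-D3(BJ)/def2-SVP in the gas phase. The blind forecast of 10.5 kcal/mol for the barrier in electronic energy above the separated molecules at ωB97M-V/def2-TZVP//B3LYP-D3(BJ)/def2-SVP in the gas phase was 0.1 kcal/mol too low, which counts as a hit.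

Now the kinds of energy. The first rung of the ladder is a 13.0 kcal/mol barrier above the separated molecules, in electronic energy with zero-point energy at ωB97M-V/def2-TZVP//B3LYP-D3(BJ)/def2-SVP in the gas phase. Next on the ladder stands an 11.9 kcal/mol barrier above the separated molecules, in enthalpy at ωB97M-V/def2-TZVP//B3LYP-D3(BJ)/def2-SVP in the gas phase.

The free energy of activation is the free-energy difference between the saddle point and the separated reactants at a given temperature and standard state, the quantity that enters a rate constant.

Here the calculation has a 27.1 kcal/mol barrier above the separated molecules, in free energy (harmonic, 1 atm) at ωB97M-V/def2-TZVP//B3LYP-D3(BJ)/def2-SVP in the gas phase. With the other treatment of the low modes, the climb comes to a 27.6 kcal/mol barrier above the separated molecules, in free energy (low modes after Grimme, 1 atm) at ωB97M-V/def2-TZVP//B3LYP-D3(BJ)/def2-SVP in the gas phase. The standard state is the last switch, with a 25.2 kcal/mol barrier above the separated molecules, in free energy (harmonic, 1 M) at ωB97M-V/def2-TZVP//B3LYP-D3(BJ)/def2-SVP in the gas phase and a 25.7 kcal/mol barrier above the separated molecules, in free energy (low modes after Grimme, 1 M) at ωB97M-V/def2-TZVP//B3LYP-D3(BJ)/def2-SVP in the gas phase.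

Now the level. Level after level on the same structures (the saddle point and the minima on both sides, from B3LYP-D3(BJ)/def2-SVP), the barrier in electronic energy above the separated molecules in the gas phase reads 3.2 kcal/mol at B3LYP-D3(BJ)/def2-SVP, 10.5 kcal/mol at B3LYP/6-31G(d), 9.3 kcal/mol at B3LYP-D3(BJ)/def2-TZVP, 5.4 kcal/mol at M06-2X/6-31G(d) and 10.6 kcal/mol at ωB97M-V/def2-TZVP. Set against the geometry's own level, going from B3LYP-D3(BJ)/def2-SVP to B3LYP/6-31G(d)//B3LYP-D3(BJ)/def2-SVP, in electronic energy in the gas phase, raises the barrier, counted from the separated molecules, by 7.3 kcal/mol. Likewise, going from B3LYP-D3(BJ)/def2-SVP to B3LYP-D3(BJ)/def2-TZVP//B3LYP-D3(BJ)/def2-SVP, in electronic energy in the gas phase, raises the barrier, counted from the separated molecules, by 6.1 kcal/mol, and going from B3LYP-D3(BJ)/def2-SVP to M06-2X/6-31G(d)//B3LYP-D3(BJ)/def2-SVP, in electronic energy in the gas phase, raises the barrier, counted from the separated molecules, by 2.2 kcal/mol.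

Continuum solvent models come last. The barrier, counted from the separated molecules, rises by 1.2 kcal/mol on the way from the gas phase into a conductor-like polarizable continuum model of acetonitrile, at B3LYP-D3(BJ)/def2-SVP, in electronic energy. Then the barrier, counted from the separated molecules, moves by 0.7 kcal/mol on the way from the gas phase into a conductor-like polarizable continuum model of toluene, at B3LYP-D3(BJ)/def2-SVP, in electronic energy: the two values count as about the same. Likewise, the barrier, counted from the separated molecules, moves by 0.6 kcal/mol on the way from the gas phase into the SMD (solvation model based on density) continuum model of toluene, at B3LYP-D3(BJ)/def2-SVP, in electronic energy: the two values count as about the same.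

Where does the step lead? The path has a reaction energy of -32.1 kcal/mol between the minima at the two ends of the path, in electronic energy at ωB97M-V/def2-TZVP//B3LYP-D3(BJ)/def2-SVP in the gas phase. The geometry's level gives a reaction energy of -26.7 kcal/mol between the minima at the two ends of the path, in electronic energy at B3LYP-D3(BJ)/def2-SVP in the gas phase. The step shows a reaction energy of -40.3 kcal/mol between the separate, relaxed molecules of the two sides, in electronic energy at ωB97M-V/def2-TZVP//B3LYP-D3(BJ)/def2-SVP in the gas phase. The blind forecast of -23.0 kcal/mol for the reaction energy in electronic energy between the separate, relaxed molecules of the two sides at ωB97M-V/def2-TZVP//B3LYP-D3(BJ)/def2-SVP in the gas phase was 17.3 kcal/mol too high.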